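`Cl[C:5]([CH:4]=[CH2:7])=[CH2:2].CO/[CH:3]=[CH:9]/C=O>>CO[C@@H:3]1[CH2:7][CH:4]=[C:5](Cl)[CH2:2][C@H:9]1C=O`

`Cl[C:5]([CH:4]=[CH2:7])=[CH2:2].O=C/[CH:9]=[CH:3]/C(F)(F)F>>O=C[C@H:9]1[CH2:2][C:5](Cl)=[CH:4][CH2:7][C@@H:3]1C(F)(F)F`

Read from left to right, both reactions drawn here are of one class: each is a Diels-Alder reaction.

What stays the same in both reactions is the diene: a chain of four carbons, C2, C5, C4 and C7, with double bonds at C5-C2 and C7-C4 and a chlorine on C5. Also shared is the core of the dienophile, the double bond C3-C9 with a formyl group on C9. In the methoxy member and the trifluoromethyl member alike, two bonds form, C7-C3 and C2-C9, and no bond breaks. C7-C4 drops to a single bond, as do C5-C2 and C3-C9, while C4-C5 rises to a double bond. The one group that differs stands on C3: in the methoxy member it is a methoxy group, attached through its oxygen; in the trifluoromethyl member it is a trifluoromethyl group, attached through its carbon. It therefore sits directly on a reacting atom, one end of the new bond to C7, and C9 is the next atom along. Each product is a cyclohexene, a six-membered carbon ring running through C3, C7, C4, C5, C2 and C9. The chlorine remains on C5, and the neighbouring ring atoms C3 and C9 carry the varied group and the formyl group, each drawn with a defined configuration.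

No lower barrier is named where the two lie within 1.0 kcal/mol; the zero of both barriers is the separated molecules; one set of geometries, from the gas phase, serves both media; every barrier below is an electronic energy at B3LYP-D3(BJ)/def2-SVP. In the gas phase the barrier is 18.8 kcal/mol for the methoxy member and 6.8 kcal/mol for the trifluoromethyl member; between the two lies a gap of 12.0 kcal/mol, the trifluoromethyl member being the lower. In a conductor-like polarizable continuum model of toluene the calculation gives 19.1 kcal/mol for the methoxy member and 7.1 kcal/mol for the trifluoromethyl member: the two lie 12.0 kcal/mol apart, and the trifluoromethyl member has the lower barrier. From the gas phase to the conductor-like model of toluene the methoxy member's barrier moves by +0.3 kcal/mol and the trifluoromethyl member's by +0.3 kcal/mol: taken as the trifluoromethyl member's barrier less the methoxy member's, the gap is -12.0 kcal/mol before the change and after, the same to the tenth. Across 3,493 counted pairs of 3,736 reactions in this class, the sizes of the moves have these medians: 0.4 kcal/mol for a barrier, 0.2 kcal/mol for a gap; for eight of ten gaps the move is 0.5 kcal/mol or less; where the gap is called in the gas phase, in 2,041 pairs, the order holds in the conductor-like model of toluene in 1,891, turns in none and is too close to call in 150; this pair is one of those counted. With a further pair of the class in view, the gap in the gas phase carries over to the conductor-like model of toluene as it is, within 0.5 kcal/mol in eight cases of ten; the barriers themselves move at least twice as far: 0.4 kcal/mol in the median against 0.2 kcal/mol; what is counted is what the change of medium does to a pair's gap, not the error of the continuum model. For this pair the gap's move is 0.0 kcal/mol: within the 0.5 kcal/mol that covers eight cases of ten; the trifluoromethyl member has the lower barrier in the gas phase and in the conductor-like model of toluene alike: the order holds.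

How often such an estimate holds was counted on some computed cases of the class; for further cases it may hold less often.

The members are compared by their endo transition states, and the exo ones are left out. Outside that comparison, on the same geometries, the more reliable ωB97M-V/def2-TZVP gives gas-phase barriers of 25.4 kcal/mol for the methoxy member and 14.3 kcal/mol for the trifluoromethyl member.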